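`COC(=O)CC[C@H:5]([CH2:3]C)[O:4][C:2](SC)=[S:1]>>COC(=O)CC/[CH:5]=[CH:3]/C.CS[C:2](=[O:4])[SH:1]`

`CCOC(=O)C[C@@H:5]([CH2:3]C)[O:4][C:2](SC)=[S:1]>>CCOC(=O)C/[CH:5]=[CH:3]/C.CS[C:2](=[O:4])[SH:1]`

As drawn, from left to right, either reaction is a Chugaev elimination.

Common to the (methoxycarbonyl)methyl member and the ethoxycarbonyl member is a methyl xanthate ester of a secondary alcohol. Carbon C5 bears O4, O4 is joined to the thiocarbonyl carbon C2, and C2 carries the thione sulfur S1 and a methylthio group. C5 also bears C3, the methylene carbon of an ethyl group, and H3 is one of the two hydrogens on C3. The reacting atoms S1, C2, O4, C5, C3 and H3 form a ring of six atoms at the transition state. In both reactions H3-S1 forms, while H3-C3 and C5-O4 break. C3-C5 rises to a double bond, O4-C2 rises to a double bond, and C2-S1 drops to a single bond. The remaining carbon substituent on C5 is an unlabelled methylene, and the one changed group stands on it: a (methoxycarbonyl)methyl group in one member, an ethoxycarbonyl group in the other. That group is attached two bonds from C5, away from the atoms that change their bonds. Each member gives a trans alkene with its double bond at C3-C5 and the changed group still in place. The second product, alike in both, has C2 bearing O4, S1 and the methylthio group, with the former H3 now on S1.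

Both kinds of energy are computed on one set of geometries, optimised at B3LYP-D3(BJ)/def2-SVP, with the harmonic frequencies from there; the level B3LYP-D3(BJ)/def2-SVP and the gas phase apply to every barrier here; at 1.0 kcal/mol or less a gap counts as too close to call; for either member a barrier is the height above the reactant at its lowest located minimum; the zero-point-corrected energy is the electronic energy plus the zero-point energy of the harmonic vibrations.

In electronic energy, the (methoxycarbonyl)methyl member has a barrier of 37.7 kcal/mol and the ethoxycarbonyl member one of 35.5 kcal/mol, a gap of 2.2 kcal/mol with the ethoxycarbonyl member as the lower.

The barriers in the zero-point-corrected energy are 33.2 kcal/mol for the (methoxycarbonyl)methyl member and 31.3 kcal/mol for the ethoxycarbonyl member; between the two lies a gap of 1.9 kcal/mol, the ethoxycarbonyl member being the lower.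

The barriers move by -4.5 kcal/mol for the (methoxycarbonyl)methyl member and by -4.2 kcal/mol for the ethoxycarbonyl member between electronic energy and the zero-point-corrected energy; with its sign, as the ethoxycarbonyl member's barrier less the (methoxycarbonyl)methyl member's, the gap reads -2.2 kcal/mol and then -1.9 kcal/mol: a move of 0.3 kcal/mol.

Taking the counted pairs of the class together, 117 pairs of 137 reactions, 4.5 kcal/mol is the median size of a barrier's move and 0.3 kcal/mol that of a gap's; eight of ten gaps move by 0.6 kcal/mol or less; of the 85 pairs whose gap is called in electronic energy, the order in the zero-point-corrected energy is the same in 81, the reverse in none and too close to call in 4; this pair is one of those counted.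

With a further pair of the class in view, carry the gap over from electronic energy to the zero-point-corrected energy unchanged and allow 0.6 kcal/mol, which covers eight cases of ten; against a gap's 0.3 kcal/mol, a barrier's own median move is 4.5 kcal/mol: twice as much or more; the 0.6 kcal/mol comes from the spread of the gaps' moves and says nothing of the error of the harmonic treatment.

This pair's gap moves by 0.3 kcal/mol, within the allowance of 0.6 kcal/mol; and the order stands: the lower barrier is the ethoxycarbonyl member's in electronic energy and in the zero-point-corrected energy.

How often such an estimate holds was counted on some computed cases of the class; for further cases it may hold less often.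

On the same geometries the more reliable ωB97M-V/def2-TZVP gives electronic barriers of 43.0 kcal/mol for the (methoxycarbonyl)methyl member and 42.7 kcal/mol for the ethoxycarbonyl member. By those values the two barriers are too close to rank. With zero-point energy, by the same corrections as above, they become 38.5 kcal/mol for the (methoxycarbonyl)methyl member and 38.5 kcal/mol for the ethoxycarbonyl member, so there the two barriers are too close to rank.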